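Look at the two molecules before anything else. The dipole `C[C:1]#[N+:5][O-:7]` carries a methyl group on C1, and C1 is tied through N5 to the oxide oxygen O7. The quinone `O=C1[CH:3]=[CH:4]C(=O)C(Br)=C1` has two ring double bonds. C3 and C4 each bear a hydrogen and each sit next to a carbonyl group; the bromine stands on the other double bond of the ring. Which bonds must be made? C1-C3 forms and O7-C4 forms, so a five-membered ring closes onto the six-membered one, giving `CC1=NO[C@@H]2C(=O)C(Br)=CC(=O)[C@H]12`.

How high would you put the climb from the drawings alone? The forecaster reasoned that the two carbonyl groups make the alkene a strong acceptor for the carbon end of the dipole, probably mistaking that carbon for the nucleophilic end, which in a nitrile oxide is the oxygen. It reasoned that the dipole would have to bend and that the quinone would give up conjugation, so a moderate climb was expected. For the reaction energy, the forecaster argued that two pi bonds are traded for two sigma bonds and that the charge separation of the dipole would vanish. It thought that lost conjugation and the ring fusion would take back a part of the gain.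

Now you need a convention: the level is ωB97M-V/def2-TZVP//B3LYP-D3(BJ)/def2-SVP in the gas phase and the energies are given in electronic energy, unless something else is named; a barrier is counted from the separated molecules. For the saddle point the calculation gives a barrier in electronic energy above the separated molecules at ωB97M-V/def2-TZVP//B3LYP-D3(BJ)/def2-SVP in the gas phase that comes to 7.6 kcal/mol. On the height of the climb: the blind forecast of 11.0 kcal/mol for the barrier in electronic energy above the separated molecules at ωB97M-V/def2-TZVP//B3LYP-D3(BJ)/def2-SVP in the gas phase was 3.4 kcal/mol too high. The product side comes with a -41.7 kcal/mol reaction energy in electronic energy between the separate, relaxed molecules of the two sides at ωB97M-V/def2-TZVP//B3LYP-D3(BJ)/def2-SVP in the gas phase. The blind forecast of -40.0 kcal/mol for the reaction energy in electronic energy between the separate, relaxed molecules of the two sides at ωB97M-V/def2-TZVP//B3LYP-D3(BJ)/def2-SVP in the gas phase was 1.7 kcal/mol too high, which counts as a hit.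

Is that the only number you can call the barrier? Go through the kinds of energy with me. With zero-point energy you get a barrier in electronic energy with zero-point energy above the separated molecules at ωB97M-V/def2-TZVP//B3LYP-D3(BJ)/def2-SVP in the gas phase that comes to 8.5 kcal/mol. The enthalpy of activation is the electronic climb with the zero-point and thermal energy of the vibrations, rotations and translations added on both sides. Here it is a barrier in enthalpy above the separated molecules at ωB97M-V/def2-TZVP//B3LYP-D3(BJ)/def2-SVP in the gas phase that comes to 7.9 kcal/mol. Next comes a barrier in free energy (harmonic, 1 atm) above the separated molecules at ωB97M-V/def2-TZVP//B3LYP-D3(BJ)/def2-SVP in the gas phase that comes to 20.7 kcal/mol. Treat the low modes differently and you read a barrier in free energy (low modes after Grimme, 1 atm) above the separated molecules at ωB97M-V/def2-TZVP//B3LYP-D3(BJ)/def2-SVP in the gas phase that comes to 21.2 kcal/mol. Change the standard state as well and you have a barrier in free energy (low modes after Grimme, 1 M) above the separated molecules at ωB97M-V/def2-TZVP//B3LYP-D3(BJ)/def2-SVP in the gas phase that comes to 19.3 kcal/mol.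

And what do other levels say on the same geometries? Side by side, on the geometries optimised at B3LYP-D3(BJ)/def2-SVP, the saddle point's and those of the minima on both sides, the barrier in electronic energy above the separated molecules in the gas phase comes to 2.8 kcal/mol at B3LYP-D3(BJ)/def2-SVP, 9.8 kcal/mol at B3LYP/6-31G(d), 6.8 kcal/mol at M06-2X/6-31G(d), 2.3 kcal/mol at PBE0-D3(BJ)/def2-SVP and 7.6 kcal/mol at ωB97M-V/def2-TZVP.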